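What would you think on first seeing these two structures side by side? The forecaster thought of a carbon fragment changing its anchor within one molecule. Here is the step, so that you can read it for yourself: `[H]/N=[C:5](/C)[O:8]/[C:4](O)=[CH:1]/O>>[H]/N=[C:5](/C)[C@H:1](O)[C:4](O)=[O:8]`.

Read the reactant with me. C5 carries an imine nitrogen and a methyl group, and it is bonded to O8. O8 is bonded to C4, which bears a hydroxyl group and is drawn with a double bond to C1. C1 bears a hydrogen and a hydroxyl group of its own. Now read the product. C5 is bonded to C1, and O8 is drawn with a double bond to C4. So C5-O8 breaks and C1-C5 forms. C1-C4 drops to a single bond, and C4-O8 rises to a double bond. How many atoms take part? Four, and at the saddle point they make up a ring of four atoms.

What did the forecaster make of that ring? The forecaster reasoned that a ring of four reacting atoms would give poor orbital overlap, so it expected the barrier to be high. It thought that the hydroxyl groups would push electron density toward C1. The forecaster pictured C1 as a nucleophile attacking C5, and it thought that the imine nitrogen could take up negative charge. That polarisation was expected to bring some relief. The forecaster judged that the ring should outweigh it, with no catalyst to help in the gas phase. On the geometry, it expected the new carbon-carbon bond to be well formed and the carbon-oxygen bond to be stretched beyond its reactant length. The forecaster assumed that bond making and bond breaking would go hand in hand, and that the energy released would be moderate. From that, it concluded that the transition state should be central.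

Now to the calculation, geometry before energy. At the saddle point it gives lengths of 1.94 Å for C5-O8 and 2.30 Å for C1-C5 at the transition state. How far has each bond changed there? A word on the measure is due at this point: the charges are IAO charges and the bond orders are of Wiberg's kind, in the IAO basis, at B3LYP-D3(BJ)/def2-SVP on the data set's geometries. On the breaking bond and the forming bond in turn: C5-O8 stands at 65% of its change in bond order at the transition state, and C1-C5 stands at 25% of its change in bond order. At the transition state, C5-O8 is further along than C1-C5. So bond breaking runs ahead of bond making, against the forecaster's guess that they would go hand in hand. For the two as a pair, on average the two forming and breaking bonds stand at 45% of their change in bond order at the transition state. The other two ring bonds show a bond order of 1.33 for C1-C4 and a bond order of 1.32 for C4-O8. And where does the charge sit? The calculation gives a charge of 0.32 e on C5, a charge of -0.12 e on C1 and a charge of -0.50 e on O8.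

How high is the climb? You need the convention before any energy: barriers are counted from the reactant as the data set optimised it on its own; unless something else is named they are given in electronic energy, in the gas phase, at B3LYP-D3/TZVP. The energies are the RGD1 data set's own, at B3LYP-D3/TZVP; the set assigned the saddle point to this reaction with a trained classifier and reports no path followed from it at a DFT level; bond orders and charges are ours, at B3LYP-D3(BJ)/def2-SVP on the data set's geometries. The data set lists this step in the opposite direction: the side told here as the reactant is the one that it lists as the product, and the barrier told here is counted from the data set's own energies of the saddle point and of that side. With that said, the calculation gives a barrier of 40.2 kcal/mol in electronic energy at B3LYP-D3/TZVP in the gas phase (above the reactant as the data set optimised it on its own). Between the two sides it gives a -29.3 kcal/mol reaction energy in electronic energy at B3LYP-D3/TZVP in the gas phase (between the molecules of the two sides, each as the data set optimised it on its own). For the way back it gives a 69.5 kcal/mol reverse barrier in electronic energy at B3LYP-D3/TZVP in the gas phase (above the product as the data set optimised it on its own).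

Now you can go through the verdicts one by one. On the barrier: the blind forecast of 44.0 kcal/mol for the barrier in electronic energy at B3LYP-D3/TZVP in the gas phase (above the reactant as the data set optimised it on its own) came out 3.8 kcal/mol too high. On the breaking bond: the blind forecast of 1.90 Å for C5-O8 at the transition state came out 0.04 Å too short, which counts as a hit. On the forming bond: the forecast of 2.05 Å for C1-C5 came out 0.25 Å too short. On the position of the saddle point: the blind forecast that the transition state would be central holds: the saddle point is central.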